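`C[C:1]([CH3:2])=[C:7](C)/[CH:4]=[N:9]/c1ccncc1`

A: Start with the drawing. C1 carries two methyl groups, and one of them, C2, holds H2. C1 is double-bonded to C7, which bears a third methyl group and is joined to C4. C4 carries one hydrogen and is double-bonded to N9, and N9 bears a pyridine ring.

B: Write the step out, then tell me what moves.

A: Here it is: `C[C:1]([CH3:2])=[C:7](C)/[CH:4]=[N:9]/c1ccncc1>>C[C:1](=[CH2:2])/[C:7](C)=[CH:4]\[NH:9]c1ccncc1`

A: As drawn, from left to right, this step is a [1,5] sigmatropic shift of hydrogen from a methyl group, cis to the imine carbon and facing the lone pair of nitrogen, to the nitrogen of a 1-azadiene, giving a dienamine.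

B: Which bonds change?

A: H2-C2 breaks and H2-N9 forms. C2-C1 rises to a double bond, C1-C7 drops to a single bond, C7-C4 rises to a double bond and C4-N9 drops to a single bond.

B: What would one expect from those structures alone, before any energy?

A: The forecaster reasoned that an imine should lie below its enamine tautomer. It reasoned that a tetrasubstituted alkene should lie below a terminal methylene. The forecaster thought that the pyridine ring on nitrogen would soften that penalty, and that the step should still be uphill.

B: And the climb to the saddle point?

A: The forecaster reasoned that a hydrogen partly bound to both termini would be hard to reach. It mistook the methyl carbon, which is in fact allylic, for an unactivated one, and so expected it to be a poor starting point. It thought nitrogen would help somewhat as the receiving end, but it expected the methyl carbon to outweigh that help.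

B: Which energies do we use?

A: The setting, unless another is named: electronic energy, ωB97M-V/def2-TZVP//B3LYP-D3(BJ)/def2-SVP, the gas phase, with a barrier measured from the reactant at its lowest located minimum.

B: How high is the saddle point?

A: The calculation finds a barrier of 27.5 kcal/mol in electronic energy above the reactant at its lowest located minimum at ωB97M-V/def2-TZVP//B3LYP-D3(BJ)/def2-SVP in the gas phase. The blind forecast of 33.0 kcal/mol for the barrier in electronic energy above the reactant at its lowest located minimum at ωB97M-V/def2-TZVP//B3LYP-D3(BJ)/def2-SVP in the gas phase was 5.5 kcal/mol too high.

B: Count it from the minimum at the reactant end of the path.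

A: That zero gives a barrier of 27.5 kcal/mol in electronic energy above the minimum at the reactant end of the path at ωB97M-V/def2-TZVP//B3LYP-D3(BJ)/def2-SVP in the gas phase.

B: Now keep the structures and change the level.

A: One set of structures, the saddle point and the minima on both sides as optimised at B3LYP-D3(BJ)/def2-SVP, gives a barrier in electronic energy above the reactant at its lowest located minimum in the gas phase of 23.0 kcal/mol at B3LYP-D3(BJ)/def2-SVP, 24.8 kcal/mol at B3LYP-D3(BJ)/def2-TZVP, 21.1 kcal/mol at PBE0-D3(BJ)/def2-SVP, 26.4 kcal/mol at ωB97X-D/def2-TZVP and 27.5 kcal/mol at ωB97M-V/def2-TZVP.

B: And each shift against the geometry's own level?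

A: Set against B3LYP-D3(BJ)/def2-SVP, B3LYP-D3(BJ)/def2-TZVP//B3LYP-D3(BJ)/def2-SVP raises the barrier, counted from the reactant at its lowest located minimum, by 1.8 kcal/mol; both barriers are in electronic energy in the gas phase. Next, set against B3LYP-D3(BJ)/def2-SVP, PBE0-D3(BJ)/def2-SVP//B3LYP-D3(BJ)/def2-SVP lowers the barrier, counted from the reactant at its lowest located minimum, by 1.9 kcal/mol; both barriers are in electronic energy in the gas phase. Then, set against B3LYP-D3(BJ)/def2-SVP, ωB97X-D/def2-TZVP//B3LYP-D3(BJ)/def2-SVP raises the barrier, counted from the reactant at its lowest located minimum, by 3.4 kcal/mol; both barriers are in electronic energy in the gas phase.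

B: Where does the step lead?

A: The step has a reaction energy that comes to -1.1 kcal/mol in electronic energy between the minima at the two ends of the path at ωB97M-V/def2-TZVP//B3LYP-D3(BJ)/def2-SVP in the gas phase.

B: And on the geometry's own level?

A: The path has a reaction energy that comes to -1.6 kcal/mol in electronic energy between the minima at the two ends of the path at B3LYP-D3(BJ)/def2-SVP in the gas phase.

B: From the lowest minima?

A: That count has a reaction energy that comes to -1.1 kcal/mol in electronic energy between the reactant and the product, each at its lowest located minimum at ωB97M-V/def2-TZVP//B3LYP-D3(BJ)/def2-SVP in the gas phase. The blind forecast of 5.0 kcal/mol for the reaction energy in electronic energy between the reactant and the product, each at its lowest located minimum at ωB97M-V/def2-TZVP//B3LYP-D3(BJ)/def2-SVP in the gas phase was 6.1 kcal/mol too high.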